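`C[c:7]1c([NH2:6])[cH:9][cH:4][o:8]1`

Two bonds carry this step: C7-N6 forms and C7-O8 breaks. The reactant `C[c:7]1c([NH2:6])[cH:9][cH:4][o:8]1` is a five-membered ring that holds O8, with a methyl group on C7 and the amino group on the neighbouring ring carbon. N6 and C7 are both joined to that carbon, so the new bond closes a three-membered ring.

What is left of the old ring once C7-O8 breaks? In the product `C[C:7]1=C([CH:9]=[CH:4][O-:8])[NH2+:6]1` the atoms C9, C4 and O8 hang as an open chain from the small ring. O8 is drawn with a negative formal charge and N6 with a positive one.

At which level were the structures found? The saddle point and the minima on both sides of it were optimised at B3LYP-D3(BJ)/def2-SVP in the gas phase. Every other level enters as a single point on those structures.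

How high is the barrier, and how much energy separates the two ends? A convention comes before any answer: unless something else is named, an energy here is an electronic energy at B3LYP-D3(BJ)/def2-SVP in the gas phase, and a barrier is counted from the minimum at the reactant end of the path. For the climb the optimisation yields a 76.0 kcal/mol barrier in electronic energy above the minimum at the reactant end of the path at B3LYP-D3(BJ)/def2-SVP in the gas phase. Across the whole step it yields a reaction energy of 69.8 kcal/mol in electronic energy between the minima at the two ends of the path at B3LYP-D3(BJ)/def2-SVP in the gas phase.

What does the dispersion term contribute? With the term left out, the calculation finds a 76.1 kcal/mol barrier in electronic energy above the minimum at the reactant end of the path at B3LYP/def2-SVP//B3LYP-D3(BJ)/def2-SVP in the gas phase. At B3LYP-D3(BJ)/def2-SVP, in electronic energy, the D3(BJ) dispersion term moves the barrier, counted from the minimum at the reactant end of the path, by 0.1 kcal/mol, which counts as about the same. The ends of the path are then separated by a reaction energy of 69.3 kcal/mol in electronic energy between the minima at the two ends of the path at B3LYP/def2-SVP//B3LYP-D3(BJ)/def2-SVP in the gas phase.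

What does the next level give? Its single points show an 80.7 kcal/mol barrier in electronic energy above the minimum at the reactant end of the path at M06-2X/def2-TZVP//B3LYP-D3(BJ)/def2-SVP in the gas phase. In electronic energy in the gas phase, the change from B3LYP-D3(BJ)/def2-SVP to M06-2X/def2-TZVP//B3LYP-D3(BJ)/def2-SVP raises the barrier, counted from the minimum at the reactant end of the path, by 4.6 kcal/mol. For the step as a whole there is a reaction energy of 70.5 kcal/mol in electronic energy between the minima at the two ends of the path at M06-2X/def2-TZVP//B3LYP-D3(BJ)/def2-SVP in the gas phase.

And the remaining level? Here the computed values are a 78.0 kcal/mol barrier in electronic energy above the minimum at the reactant end of the path at ωB97M-V/def2-TZVP//B3LYP-D3(BJ)/def2-SVP in the gas phase and a reaction energy of 72.0 kcal/mol in electronic energy between the minima at the two ends of the path at ωB97M-V/def2-TZVP//B3LYP-D3(BJ)/def2-SVP in the gas phase. In electronic energy in the gas phase, the change from B3LYP-D3(BJ)/def2-SVP to ωB97M-V/def2-TZVP//B3LYP-D3(BJ)/def2-SVP raises the barrier, counted from the minimum at the reactant end of the path, by 2.0 kcal/mol.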